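A single group separates `CS[C:4](=[S:3])[O:9][c:7]1ccccc1` from `COc1cc[c:7]([O:9][C:4](SC)=[S:3])cc1`: the hydrogen on the ring carbon opposite C7 is replaced by a methoxy group. In both molecules the aryl ring migrates from oxygen to sulfur, as `CS[C:4](=[S:3])[O:9][c:7]1ccccc1>>CS[C:4]([S:3][c:7]1ccccc1)=[O:9]` draws it for the hydrogen member and `COc1cc[c:7]([O:9][C:4](SC)=[S:3])cc1>>COc1cc[c:7]([S:3][C:4](SC)=[O:9])cc1` for the methoxy member. C7-S3 forms and C7-O9 breaks in the same step, while O9-C4 rises to a double bond and C4-S3 drops to a single bond. The methoxy group sits on none of these atoms and on no atom next to one of them: two ring atoms lie between its carbon and C7 on either side of the ring.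

What does a change at this distance do to the barrier? Does it touch the way the two bonds at C7 change at the transition state? And where does the step end in each member?

For the energies that follow, here the level is ωB97M-V/def2-TZVP//B3LYP-D3(BJ)/def2-SVP in the gas phase, energies are told in electronic energy and a barrier is measured from the reactant at its lowest located minimum, save where something else is named. Going from the hydrogen member to the methoxy member raises the barrier in electronic energy above the reactant at its lowest located minimum at ωB97M-V/def2-TZVP//B3LYP-D3(BJ)/def2-SVP in the gas phase by 2.1 kcal/mol, from 41.9 kcal/mol to 44.0 kcal/mol.

Now the saddle points of the two members, side by side. For these, by bond order is meant the Wiberg bond order in the IAO basis, by charge the IAO charge, at B3LYP-D3(BJ)/def2-SVP. The group stands on the ring, and the ring atom among the reacting atoms is C7. The bond to ask about next is C7-O9, the one present in both reactants, then C7-S3, the new one. How far has each come in the two members? What charge sits on C7, on O9 and on S3? How evenly do the bonds change? The two members are about the same in the mean share of their change in bond order that the two forming and breaking bonds have made, the charge on C7, the charge on O9, the charge on S3 and the synchronicity, all at the transition state. On the position of the saddle point along the path, the transition state is central in both members.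

The step ends in `CS[C:4](=[O:9])[S:3][c:7]1ccccc1` for the hydrogen member and in `COc1cc[c:7]([S:3][C:4](=[O:9])SC)cc1` for the methoxy member, each with the aryl ring on S3 and a carbon-oxygen double bond at C4. Comparing the two ends of the path, the reaction energy in electronic energy between the reactant and the product, each at its lowest located minimum at ωB97M-V/def2-TZVP//B3LYP-D3(BJ)/def2-SVP in the gas phase for the methoxy member, -15.8 kcal/mol, is lower than that for the hydrogen member, -14.7 kcal/mol.

There remains the question of how far the effect on the barrier hangs on the level of theory. The barrier in electronic energy above the reactant at its lowest located minimum at B3LYP-D3(BJ)/def2-SVP in the gas phase for the methoxy member, 42.2 kcal/mol, is higher than that for the hydrogen member, 40.4 kcal/mol.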